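Bonds to account for in `COc1cccc([C@@:9]2(C)[CH2:4][CH:5]=[N:3]2)c1>>COc1cccc(/[C:9](C)=[N:3]\[CH:5]=[CH2:4])c1`: the one bond that has to break is C4-C9, and that break opens the ring. No new sigma bond is made anywhere; the rest is a shift of the double bonds. C5-N3 drops to a single bond, N3-C9 rises to a double bond, and C4-C5 rises to a double bond.

The reactant is a four-membered ring with one nitrogen, made of C9, C4, C5 and N3 in that order, and N3 closes back onto C9. C9 is the busy ring carbon: it has no hydrogen and carries a methyl group and a phenyl ring, and that phenyl ring has a methoxy group meta to C9. C4 is a ring methylene standing between C9 and C5. C5 carries one hydrogen. N3 has only its two ring neighbours.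

The product is an open chain with the nitrogen inside it. C9 now has three neighbours and is an imine carbon, and C4 is a terminal methylene end, with two hydrogens, on the alkene that N3 carries through C5.

A card (a summary in numbers, counted over reactions of one class) of this reaction's class rests on 46 reactions that we have computed ourselves; each is, as drawn, a four-electron ring opening of a 1-azetine; these reactions all start from a 1-azetine with a methoxy or phenyl group at position 2 and a group at position 4, or a 4-methyl-1-azetine with a second group at position 4; where a reaction has more than one path, the card counts the one that forms the new carbon-nitrogen double bond in the (Z) form. Electronic energies throughout, at ωB97M-V/def2-TZVP//B3LYP-D3(BJ)/def2-SVP in the gas phase; barriers are measured from the minimum at the reactant end of the path. Half of the card's barriers lie under 37.6 kcal/mol, half over it; the middle eight tenths reach from 35.7 kcal/mol to 41.6 kcal/mol. The card's test on itself: each member is left out in turn and given the median of the others; the mean absolute error is 1.8 kcal/mol, and 65% of the estimates lie within two kcal/mol. Left out in its turn, this reaction is given 37.7 kcal/mol. The calculation on this reaction itself puts the barrier at 37.4 kcal/mol. The range of eight in ten of the card's barriers has this one inside it. The estimate is 0.3 kcal/mol too high; this miss is smaller than the card's mean error, 1.8 kcal/mol. At the saddle point, in eight of ten of the card's reactions C4-C9 measures between 2.15 Å and 2.19 Å; the card's estimate is 2.17 Å, the calculated length 2.17 Å.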